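The ring of atoms in which the bonds change, four atoms at the saddle point, belongs to the step `[H]/N=[CH:2]\[O:9][CH:6]=O>>O=[C:6]=[O:9].N=[CH2:2]`. In this step a carbon-hydrogen bond forms, a carbon-hydrogen bond breaks, a carbon-oxygen bond breaks and a carbon-oxygen single bond becomes a double bond; the steps of its class, steps that start from one molecule, taken from two public data sets and computed anew, all share this pattern of bonds between the same elements. The class takes in which changing bonds share an atom and leaves out all else in a structure; in size the members go up to 9 non-hydrogen atoms.

What is the starting molecule? It is the open chain `[H]/N=[CH:2]\[O:9][CH:6]=O`, in which O9 joins two carbons. C2 bears a hydrogen and a double bond to a nitrogen that carries a hydrogen of its own. C6 bears H6 and a doubly bonded oxygen.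

Which atoms make up the ring at the saddle point? They are C2, O9 and C6, linked in that sequence in the chain, and H6, the one atom shared by the two changing bonds to hydrogen.

Which bonds change? C2-H6 forms and C6-H6 breaks. C2-O9 breaks, and C6-O9 rises to a double bond.

What comes out? Two molecules stand on the right of the arrow. One is carbon dioxide, `O=[C:6]=[O:9]`, whose C6 bears two double bonds to oxygen, one of them to O9. The other is methanimine, `[CH2:2]=N`, whose C2 has the former H6 as its second hydrogen, beside its double bond to nitrogen.

The two barriers told here count from the minimum at the reactant end of the path; in this class one molecule passes through the saddle point; all at B3LYP-D3(BJ)/def2-SVP in the gas phase, the geometries and harmonic frequencies too. No vibration is ever at rest; what all of them keep at absolute zero is the zero-point energy, and its change enters the barrier. This step has an electronic barrier of 56.4 kcal/mol; with zero-point energy it stands at 52.3 kcal/mol: a correction of -4.1 kcal/mol. 63 steps of the class are counted: their median correction is -4.3 kcal/mol, and four of five run from -5.5 kcal/mol to -3.4 kcal/mol; this step's correction lies inside that range. To estimate a further step of this class, take 4.3 kcal/mol off its electronic barrier and expect to be within 1.2 kcal/mol, as for at least four in five counted steps. Tried on this step: 56.4 kcal/mol with 4.3 kcal/mol taken off comes to 52.1 kcal/mol; the calculation gives 52.3 kcal/mol: 0.2 kcal/mol off, inside the margin.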